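Problem. The reactant `NNOC(=O)O` falls apart into `O=CO` and `NN=O`; with labels the reaction is `N[NH:9][O:8][C:4](=O)O>>O=[CH:4]O.N[N:9]=[O:8]`. How high is the barrier above the reactant, and which of C4-H9 and C4-O8 is further along at the transition state? The RGD1 data set reports no path followed from this saddle point at a DFT level; it assigned the saddle point to this reaction with a trained classifier. The saddle point and the energies are the set's: electronic energies at B3LYP-D3/TZVP in the gas phase, each side as the set optimised it, each molecule on its own. Ours, at B3LYP-D3(BJ)/def2-SVP on the set's geometries, are the bond orders (Wiberg, IAO basis) and the IAO charges.

Solution. Read the drawn structures side by side. In the reactant H9 sits on N9, and O8 links N9 to the carboxyl carbon C4. In the products the former H9 sits on C4, and O8 belongs to the nitrogen fragment alone. The bond C4-H9 forms, N9-H9 breaks, and C4-O8 breaks. The bond N9-O8 rises to a double bond. The reacting atoms N9, O8, C4 and H9 close a ring of four atoms at the transition state.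

From the structures alone, the forecaster reasoned that a hydrogen handed over inside so tight a ring onto a carbon with all its bonds in place should be costly. It thought that a hydrogen leaving nitrogen in a hydride-like manner toward carbon would be unnatural. The forecaster argued that the neighbouring amino group and the oxygens on C4 should take some of the cost away. For the geometry, the forecaster pictured the hydrogen bridging both centres at comparable distances, with N9-H9 expected to be markedly stretched.

For the climb, the calculation gives a barrier above the reactant that comes to 81.1 kcal/mol. On that height: the blind forecast of 70.0 kcal/mol for the barrier came out 11.1 kcal/mol too low. The balance between the two sides is a reaction energy that comes to 14.7 kcal/mol. The way back shows a reverse barrier of 66.3 kcal/mol above the separate products.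

Next, the place of the hydrogen in the ring. The optimised saddle point has lengths of 1.25 Å for C4-H9 and 1.59 Å for N9-H9 and 1.51 Å for C4-O8 at the transition state. The forecast of 1.40 Å for C4-H9 came out 0.15 Å too long, which counts as a hit. As for the bond to nitrogen, the forecast of 1.35 Å for N9-H9 came out 0.24 Å too short.

What remains is how far the two bonds at C4 have changed. In shares of bond order, C4-H9 stands at 64% of its change in bond order, and C4-O8 stands at 33% of its change in bond order. At the transition state, C4-H9 is further along than C4-O8.

Answer: a barrier of 81.1 kcal/mol above the reactant at B3LYP-D3/TZVP; C4-H9 further along than C4-O8 at the transition state.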